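`C[C:7](C)=[S+:5][O-:4].c1coc([C:9]2=[CH:1]CCC2)n1`

Start with the atoms that will react. In the first molecule, C7 carries two methyl groups and no hydrogen, and it is drawn doubly bound to S5, a sulfur with a formal positive charge. S5 also holds O4, an oxygen with a formal negative charge. The second molecule is a five-membered carbocycle with one double bond, between C9 and C1. C9 bears an oxazole ring, which holds one oxygen, one nitrogen and three carbons and is attached through the carbon that lies between its oxygen and its nitrogen. C1 bears one hydrogen. Each of the two alkene carbons also has a methylene neighbour in the carbocycle.

The reaction as drawn is `C[C:7](C)=[S+:5][O-:4].c1coc([C:9]2=[CH:1]CCC2)n1>>C[C:7]1(C)[S:5][O:4][C@H:1]2CCC[C@@:9]12c1ncco1`.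

As drawn, from left to right, this step is a 1,3-dipolar cycloaddition of a sulfine (a thiocarbonyl oxide) to an alkene.

Comparing the two sides, two bonds form: C7-C9 and O4-C1. The product as drawn contains a new five-membered ring made of C7, S5, O4, C1 and C9, with S5 lying between C7 and O4. C7-S5 drops to a single bond, and C9-C1 drops to a single bond. C7 keeps both methyl groups, C9 keeps the oxazole ring, and the product as drawn carries no formal charge. What stands open is where the transition state lies, what the forming bonds look like there, and how high it stands.

Throughout, unless something else is named, an energy here is an electronic energy at B3LYP-D3(BJ)/def2-SVP in the gas phase, and a barrier is counted from the complex of the two partners. Bond orders are Wiberg bond orders in the IAO basis and charges are IAO charges. The path has a single stage.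

The atoms to watch are the two pairs that must end up bonded: C7 with C9, and O4 with C1. 2% into the stretch of the path in which the bonds change, the electronic energy at B3LYP-D3(BJ)/def2-SVP in the gas phase stands at 8.6 kcal/mol above the complex of the two partners; C7-C9 is 2.94 Å long (bond order 0.03), O4-C1 is 2.41 Å long (0.08).

Where does the transition state lie? The transition state lies at 43% of the stretch of the path in which the bonds change.

How far have the two forming bonds changed at that point? The two forming bonds have made 39% of their change in bond order at the transition state, on average: by that measure (under 40% early, over 60% late) it is early; where it lies on the way, in per cent of the stretch, is another measure.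

How high does the transition state stand? The climb to it comes out as a barrier in electronic energy above the complex of the two partners at B3LYP-D3(BJ)/def2-SVP in the gas phase that comes to 20.2 kcal/mol. Beside it stands a barrier in electronic energy above the complex of the two partners at ωB97M-V/def2-TZVP//B3LYP-D3(BJ)/def2-SVP in the gas phase that comes to 29.0 kcal/mol.

Now look at the same two pairs again, C7 with C9 and O4 with C1, at the transition state itself. 43% into the stretch of the path in which the bonds change, the electronic energy at B3LYP-D3(BJ)/def2-SVP in the gas phase stands at 20.2 kcal/mol above the complex of the two partners; C7-C9 is 2.54 Å long (bond order 0.27), O4-C1 is 1.89 Å long (0.48).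

The point at 43% of that stretch is not the path's end: its energy stands 41.6 kcal/mol above the minimum at the product end of the path. The step as a whole has a reaction energy in electronic energy between the minima at the two ends of the path at B3LYP-D3(BJ)/def2-SVP in the gas phase that comes to -21.4 kcal/mol.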